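What has to be made and broken in `C[CH:9]=[C:1]=O.C1C[CH:6]=[CH:8]1>>C[C@H:9]1[C:1](=O)[C@H:8]2CC[C@@H:6]12`, and what does the barrier of this step come to?

As drawn, from left to right, this step is a [2+2] cycloaddition of a ketene with an alkene to a cyclobutanone.

C9-C6 and C1-C8 are the two bonds to be made, and as drawn no bond breaks. C9-C1 drops to a single bond. C8-C6 drops to a single bond.

The ketene `C[CH:9]=[C:1]=O` is a chain of C9, C1 and oxygen, joined by two double bonds that meet at C1. C9 carries a methyl group and one hydrogen. C1 carries no hydrogen: its only neighbours are C9 and the oxygen. The alkene `[CH:6]1=[CH:8]CC1` is cyclobutene, a four-membered ring of C6, C8 and two methylene carbons. C6 and C8 share the double bond, each carries one hydrogen, and each is bonded to one methylene carbon, while the two methylene carbons are bonded to each other. As drawn, the two alkene carbons are alike, and only the labels tell them apart.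

The labels give the pairing. C9, the ketene carbon with the methyl group, is joined to C6. C1, the carbonyl carbon, is joined to C8. Both new bonds end on the carbons of the C9-C1 unit, and the oxygen takes part in neither of them: the carbon-oxygen double bond stands on both sides of the arrow.

What is new in the product `C[C@H:9]1[C:1](=O)[C@H:8]2CC[C@H:6]21` is a second four-membered ring, made of C9, C1, C8 and C6, which shares C8-C6 with the ring of the alkene. C1 now stands as a ketone carbon between C9 and C8. C9 bears the methyl group and one hydrogen, and C6 and C8 each keep one hydrogen. The drawn product gives a defined configuration at C9, C8 and C6.

Both barriers count from the separated molecules, at B3LYP-D3(BJ)/def2-SVP, with geometries and harmonic frequencies of that level, as ideal gases at 298.15 K and 1 atm each; in this class two molecules meet at the saddle point.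

From electronic to Gibbs free energy a barrier adds three changes: zero-point energy, thermal enthalpy, and entropy times minus the temperature.

The barrier goes from 29.1 kcal/mol in electronic energy to 42.6 kcal/mol in free energy: by +13.5 kcal/mol.

By itself the entropy term is +13.0 kcal/mol: two molecules that moved freely are one unit at the saddle point, and that motion is now vibration.

Four in five of 86 counted reactions of the class show a correction from +12.9 kcal/mol to +14.9 kcal/mol, median +14.1 kcal/mol; here it lies inside that range.

For a further reaction of the class: its electronic barrier plus 14.1 kcal/mol, margin 1.2 kcal/mol: enough in at least four of five counted reactions.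

Here: 29.1 kcal/mol plus 14.1 kcal/mol makes 43.2 kcal/mol, against 42.6 kcal/mol computed: 0.6 kcal/mol apart, inside the margin.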